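What could the forecaster see, and what not? It saw the structures, the list of bonds that change, the level and the medium. It saw no number from any calculation. The step as drawn is `CCC[C:9]#[N+:4][S-:7].c1ccc([C:6]#[CH:3])nc1>>CCC[c:9]1[n:4][s:7][cH:3][c:6]1-c1ccccn1`. The step drawn here, read from left to right, is a 1,3-dipolar cycloaddition of a nitrile sulfide to an alkyne. Partner A is `CCC[C:9]#[N+:4][S-:7]`, which bears N4, S7 and C9, and partner B is `[CH:3]#[C:6]c1ccccn1`, which bears C3 and C6. The propyl chain hangs on C9, the pyridine ring hangs on C6, and C3 carries a hydrogen. C9-C6 and S7-C3 form, and a five-membered ring closes through C9, N4, S7, C3 and C6.

What can be reasoned from that much? A dipole of this kind should be high in energy and quick to decompose, so the forecaster expected a strongly exothermic step. The forecaster concluded that the transition state would be early, with both forming bonds still long and both reactants little perturbed. The forecaster reasoned that C9-C6 would be the tighter of the two, joining two small carbon centres with good overlap. S7-C3 should stay longer, given the large and diffuse sulfur atom at its end. For the barrier the forecaster expected a height in keeping with a reactive dipole and an activated alkyne.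

Those are expectations, and each one needs a computed number to face. Does anything stand between the reactants and the product? The path runs in one stage.

How high, then, is the climb? A comparison of energies needs a common footing. The level is ωB97M-V/def2-TZVP//B3LYP-D3(BJ)/def2-SVP in the gas phase and the energies are given in electronic energy, unless something else is named; a barrier is counted from the separated molecules. One computed answer is a barrier of 3.0 kcal/mol in electronic energy above the separated molecules at B3LYP-D3(BJ)/def2-SVP in the gas phase. A second computed answer is a barrier of 7.6 kcal/mol in electronic energy above the separated molecules at ωB97M-V/def2-TZVP//B3LYP-D3(BJ)/def2-SVP in the gas phase. The blind forecast of 11.5 kcal/mol for the barrier in electronic energy above the separated molecules at ωB97M-V/def2-TZVP//B3LYP-D3(BJ)/def2-SVP in the gas phase came out 3.9 kcal/mol too high.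

What stands at the other end of the step? The calculation arrives at a -87.1 kcal/mol reaction energy in electronic energy between the separate, relaxed molecules of the two sides at ωB97M-V/def2-TZVP//B3LYP-D3(BJ)/def2-SVP in the gas phase.

And what does reaching the saddle point cost each partner? The electronic distortion energy of partner B at B3LYP-D3(BJ)/def2-SVP in the gas phase, 9.9 kcal/mol, is smaller than that of partner A, 12.9 kcal/mol. Against that cost stands an electronic interaction energy of -19.9 kcal/mol between the two distorted partners at the transition state at B3LYP-D3(BJ)/def2-SVP in the gas phase.

Where do the reacting atoms stand at that point? Take the carbon-carbon contact: the optimised structure has C9-C6 measuring 2.40 Å at the transition state. The forecast of 2.25 Å for C9-C6 came out 0.15 Å too short, which counts as a hit. The sulfur end of the new ring needs its own check, and there the structure shows S7-C3 measuring 2.57 Å. The forecast of 2.60 Å for S7-C3 came out 0.03 Å too long, which counts as a hit.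

What is the yardstick for those two distances? It lies in the product, with C9-C6 measuring 1.45 Å at the product end of the path and S7-C3 measuring 1.71 Å.

A distance is only one measure, so how much bonding is present at the saddle point? By bond order is meant the Wiberg bond order in the IAO basis, by charge the IAO charge, at B3LYP-D3(BJ)/def2-SVP. The computed saddle point has C9-C6 with a bond order of 0.20 at the transition state and S7-C3 with a bond order of 0.30. The two bonds that lose order stand at C9-N4 with a bond order of 2.25 and C6-C3 with a bond order of 2.54.

Does charge pass between the partners on the way? Partner A has given up 0.13 e of charge at the transition state, and partner B has taken up 0.13 e of charge at the transition state.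

How much of the journey do the bond orders record? C9-C6 has covered 17% of the way to its product bond order at the transition state, and S7-C3 has covered 23% of the way to its product bond order. The two forming bonds have made 20% of their change in bond order on average. The blind forecast that the transition state would be early holds: the transition state is early.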